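The forecaster could see the structures, the bonds that change, the level and the medium; it could see no number from the calculation. The reaction as drawn is `C(=O)c1[cH:3][cH:5][c:8](cc1)OCCCOc1ccc(cc1)C=O.F[C:6](F)F>>C(Oc1ccc(C=O)cc1)CCO[C:8]1=CC=C([CH:3][C@@H:5]1[C:6](F)(F)F)C=O`. In kind, the step is an addition of a small carbon radical to a ring carbon of a six-membered aromatic ring.

Read off the drawing, C5 is a ring carbon bearing hydrogen, with C3 and C8 as its ring neighbours. C8 carries the oxygen of the three-carbon chain, and C3 is bonded to the ring carbon that bears the formyl group. The bond C5-C6 forms, so C5 in the product carries the trifluoromethyl group beside its hydrogen. In the drawn product, C3-C5 and C5-C8 drop to single bonds.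

The forecaster pictured an electrophilic radical attacking C5, next to the alkoxy group. It reasoned that the polar match was good at that position and that the formyl group penalised this site least. It expected a clearly exothermic step, since a strong carbon-carbon bond should outweigh the cost to the ring. The transition state should then be early, with a long forming bond and little pyramidal change at C5. The forecaster reasoned that additions of this radical to simple arenes had only small barriers. It expected this barrier to stand slightly above that of a purely electron-rich arene because of the formyl group.

Now the calculation. Gas-phase electronic energy is meant, counted from the separated molecules. The neural network potential OrbMol v2 gave energies and structures.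

The addition faces a 2.7 kcal/mol barrier, and the blind guess of 3.5 kcal/mol for the barrier lay 0.8 kcal/mol too high. For the step as a whole, the calculation yields a -24.0 kcal/mol reaction energy between the separate, relaxed molecules of the two sides. The path started from one starting conformer.

The ring bonds around C5 come next. The optimised structures have a C3-C5 length of 1.38 Å at the reactant end of the path, C3-C5 measuring 1.40 Å in the transition state and C3-C5 measuring 1.50 Å in the path's last minimum. The other ring bond shows a C5-C8 separation of 1.40 Å at the reactant end of the path, C5-C8 measuring 1.42 Å at the saddle point and C5-C8 measuring 1.50 Å at the product end.

The new bond comes now, with C5-C6 at 1.54 Å at the product end of the path. The same bond shows C5-C6 measuring 2.21 Å in the transition structure, and the forecast of 2.29 Å for C5-C6 turned out 0.08 Å too long. The potential approximates ωB97M-V with def2-TZVPD. One shift fitted to DFT on related steps raised the energy of the separated reactants by four tenths of a kcal/mol.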